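In `C[C@@H:7]1[CH:6]=[C:9](c2cccc(F)c2)[CH2:3][N:4]=[N:8]1>>C/[CH:7]=[CH:6]/[C:9](c1cccc(F)c1)=[CH2:3].[N:4]#[N:8]`, C7 carries a methyl group and one hydrogen and is a stereocentre, C3 is a methylene carbon, and C9, next to C3, carries a fluorophenyl group with its fluorine in the meta position. The step drawn here, read from left to right, is a retro-Diels-Alder loss of dinitrogen from a 3,6-dihydropyridazine to a diene.

What does the ring of the reactant look like? Six atoms close it, in the order C3, N4, N8, C7, C6, C9, with one double bond between N4 and N8 and another between C6 and C9. C6 carries one hydrogen.

Which bonds to nitrogen are lost? C7-N8 breaks and C3-N4 breaks. The two nitrogens leave as dinitrogen, and N4-N8 rises to a triple bond.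

What becomes of the four ring carbons? C6-C9 drops to a single bond, while C7-C6 and C9-C3 each rise to a double bond. They now form an open chain ending in a methylene group at C3. The double bond at C7 is drawn E, and C7 is no longer a stereocentre.

No structure was relaxed in a solvent model: each such model acts on the gas-phase geometries as they are; each barrier stands above the reactant at its lowest located minimum; the barriers told here are electronic energies, all at B3LYP-D3(BJ)/def2-SVP. The barrier of this step is 9.0 kcal/mol in the gas phase, 10.8 kcal/mol in a conductor-like polarizable continuum model of acetonitrile: a change of +1.8 kcal/mol. Among the steps counted for the class, 345 in all, the median shift of the barrier is +1.9 kcal/mol; eight of ten lie between +0.8 kcal/mol and +2.3 kcal/mol; this step is one of the counted; it lies within that span. When a further step of the class is taken up, the barrier in the conductor-like model of acetonitrile is estimated as the one in the gas phase plus 1.9 kcal/mol; the margin on that is 1.1 kcal/mol, the farthest that the span runs from its median; the margin tells how well the one medium's barrier can stand in for the other's, nothing on the continuum model's accuracy; with 1.1 kcal/mol of margin on 1.9 kcal/mol, eight cases of ten share the sign of the shift, while its size runs from +0.8 kcal/mol to +2.3 kcal/mol. This step's barrier by the rule is 9.0 kcal/mol plus 1.9 kcal/mol, which is 10.9 kcal/mol, and the calculation in the conductor-like model of acetonitrile has 10.8 kcal/mol, so that 0.1 kcal/mol lies between the two, inside the margin; with nothing added the gap would be 1.8 kcal/mol.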